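In `CS[C:1]([O:7][C@@H:4](CC(F)(F)F)[CH2:3]C)=[S:6]>>C/[CH:3]=[CH:4]\CC(F)(F)F.CS[C:1](=[O:7])[SH:6]`, C1 carries a methylthio group and the thione sulfur S6, and O7 links it to C4. C4 bears a trifluoroethyl branch, and its neighbour C3 bears a methyl group and the hydrogen H3. The alkene product keeps the methyl group on C3 and the trifluoroethyl branch on C4, drawn cis, and the second product keeps the methylthio group on C1.

As drawn, from left to right, this step is a Chugaev elimination.

As drawn, H3-S6 forms while H3-C3 and C4-O7 break. C3-C4 gains double-bond character, O7-C1 rises to a double bond and C1-S6 drops to a single bond. The reacting atoms O7, C1, S6, H3, C3 and C4 form a ring of six atoms at the transition state.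

From these structures one would expect a concerted hydrogen transfer. The forecaster reasoned that the six-membered arrangement should be relaxed. The forecaster argued that the methylthio group should help make S6 a good internal base. The forecaster expected the trifluoromethyl group to nudge the barrier up a little through its inductive pull. The cis alkene should cost a bit relative to the trans isomer. It judged that these groups should shape the barrier only mildly. For the reaction energy, the forecaster reasoned that the products would gain a carbon-oxygen double bond and a carbon-carbon double bond. It expected the swap of a carbon-hydrogen bond for a weaker sulfur-hydrogen bond to count against them. It concluded that the electronic reaction energy should be close to thermoneutral and slightly uphill.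

How high is the saddle point? Unless the sentence names something else, read every energy as electronic energy at ωB97M-V/def2-TZVP on geometries from B3LYP-D3(BJ)/def2-SVP in the gas phase and every barrier as measured from the reactant at its lowest located minimum. The calculation gives a barrier of 43.9 kcal/mol above the reactant at its lowest located minimum, in electronic energy at ωB97M-V/def2-TZVP//B3LYP-D3(BJ)/def2-SVP in the gas phase. The blind forecast of 33.0 kcal/mol for the barrier in electronic energy above the reactant at its lowest located minimum at ωB97M-V/def2-TZVP//B3LYP-D3(BJ)/def2-SVP in the gas phase turned out 10.9 kcal/mol too low.

From where is that barrier counted? The zero so far is the reactant at its lowest located minimum, and the path offers a starting point of its own. The saddle point then stands at a barrier of 43.2 kcal/mol above the minimum at the reactant end of the path, in electronic energy at ωB97M-V/def2-TZVP//B3LYP-D3(BJ)/def2-SVP in the gas phase.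

Next comes the level of theory. Keeping the structures of the saddle point and of the minima on both sides as B3LYP-D3(BJ)/def2-SVP gave them, the barrier in electronic energy above the reactant at its lowest located minimum in the gas phase is 38.5 kcal/mol at B3LYP-D3(BJ)/def2-SVP, 39.2 kcal/mol at B3LYP-D3(BJ)/6-31G(d), 38.7 kcal/mol at PBE0-D3(BJ)/def2-TZVP, 41.8 kcal/mol at ωB97X-D/def2-TZVP and 43.9 kcal/mol at ωB97M-V/def2-TZVP. Three shifts belong beside these values. A change of basis set comes first. Set against B3LYP-D3(BJ)/def2-SVP, B3LYP-D3(BJ)/6-31G(d)//B3LYP-D3(BJ)/def2-SVP moves the barrier, counted from the reactant at its lowest located minimum, by 0.7 kcal/mol: the two values count as about the same; both barriers are in electronic energy in the gas phase. A change of functional and basis set comes next. Set against B3LYP-D3(BJ)/def2-SVP, PBE0-D3(BJ)/def2-TZVP//B3LYP-D3(BJ)/def2-SVP moves the barrier, counted from the reactant at its lowest located minimum, by 0.2 kcal/mol: the two values count as about the same; both barriers are in electronic energy in the gas phase. The third comparison changes both again. Set against B3LYP-D3(BJ)/def2-SVP, ωB97X-D/def2-TZVP//B3LYP-D3(BJ)/def2-SVP raises the barrier, counted from the reactant at its lowest located minimum, by 3.3 kcal/mol; both barriers are in electronic energy in the gas phase.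

The continuum solvents come last. The barrier, counted from the reactant at its lowest located minimum, falls by 2.0 kcal/mol on the way from the gas phase into a conductor-like polarizable continuum model of acetonitrile, at B3LYP-D3(BJ)/def2-SVP, in electronic energy; the barrier, counted from the reactant at its lowest located minimum, falls by 2.1 kcal/mol on the way from the gas phase into the SMD (solvation model based on density) continuum model of acetonitrile, at B3LYP-D3(BJ)/def2-SVP, in electronic energy. The other solvent is treated in the same two ways. The barrier, counted from the reactant at its lowest located minimum, falls by 1.1 kcal/mol on the way from the gas phase into a conductor-like polarizable continuum model of toluene, at B3LYP-D3(BJ)/def2-SVP, in electronic energy; the barrier, counted from the reactant at its lowest located minimum, moves by 0.9 kcal/mol on the way from the gas phase into the SMD (solvation model based on density) continuum model of toluene, at B3LYP-D3(BJ)/def2-SVP, in electronic energy: the two values count as about the same.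

Where does the step lead? The path closes with a 7.1 kcal/mol reaction energy between the minima at the two ends of the path, in electronic energy at ωB97M-V/def2-TZVP//B3LYP-D3(BJ)/def2-SVP in the gas phase. Its two ends also show a 6.4 kcal/mol reaction energy between the minima at the two ends of the path, in electronic energy at B3LYP-D3(BJ)/def2-SVP in the gas phase. The separated products come to a 12.5 kcal/mol reaction energy between the separate, relaxed molecules of the two sides, in electronic energy at ωB97M-V/def2-TZVP//B3LYP-D3(BJ)/def2-SVP in the gas phase. The blind forecast of 4.0 kcal/mol for the reaction energy in electronic energy between the separate, relaxed molecules of the two sides at ωB97M-V/def2-TZVP//B3LYP-D3(BJ)/def2-SVP in the gas phase turned out 8.5 kcal/mol too low.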